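One group differs between the two reactions. In `C[Si](C)(C)[N:2]=[N+:7]=[N-:6].N#C[CH:3]=[CH2:9]>>C[Si](C)(C)[N:2]1[N:7]=[N:6][C@@H:3](C#N)[CH2:9]1` the azide nitrogen N2 carries a trimethylsilyl group; in `FC(F)(F)c1ccc([N:2]=[N+:7]=[N-:6])cc1.N#C[CH:3]=[CH2:9]>>N#C[C@H:3]1[N:6]=[N:7][N:2](c2ccc(C(F)(F)F)cc2)[CH2:9]1` the same nitrogen carries a 4-(trifluoromethyl)phenyl group. The alkene partner, `C=CC#N`, is the same in both. The changed group therefore sits directly on a reacting atom: N2 is bonded to the central nitrogen N7 of the azide, and N2 is one of the two nitrogens that take up a carbon.

What do the drawings fix before any number is needed? N2-C9 forms to the methylene end of the alkene. N6-C3 forms to the carbon that bears the cyano group. The reacting atoms N2, N7, N6, C3 and C9 close a ring of five atoms, and the product keeps the varied group on N2.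

What remains open has to be asked. How high is each barrier, and what does the exchange on N2 do to it? How long is the new bond at N2 in each saddle point? Does the other new bond, two atoms away from the change, respond at all? Where does each step end?

An energy needs its convention named beforehand: the level is ωB97M-V/def2-TZVP//B3LYP-D3(BJ)/def2-SVP in the gas phase and the energies are given in electronic energy, unless something else is named; a barrier is counted from the separated molecules. With that settled, the calculation finds that going from the 4-(trifluoromethyl)phenyl member to the trimethylsilyl member raises the barrier in electronic energy above the separated molecules at ωB97M-V/def2-TZVP//B3LYP-D3(BJ)/def2-SVP in the gas phase by 1.1 kcal/mol, from 18.7 kcal/mol to 19.8 kcal/mol.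

A barrier alone says nothing about geometry. The varied group stands on N2. The bond to ask about next is N2-C9. In the optimised structures, N2-C9 at the transition state of the trimethylsilyl member, 1.98 Å, is shorter than that bond at the transition state of the 4-(trifluoromethyl)phenyl member, 2.03 Å.

How does that bond stand beside its partner within one member? For the silyl case, N2-C9 at the transition state of the trimethylsilyl member, 1.98 Å, is shorter than N6-C3, 2.22 Å. For the aryl case, N2-C9 at the transition state of the 4-(trifluoromethyl)phenyl member, 2.03 Å, is shorter than N6-C3, 2.21 Å.

Lengths are one measure; how much of its change a bond has made is another, and it needs a definition: by bond order is meant the Wiberg bond order in the IAO basis, at B3LYP-D3(BJ)/def2-SVP. On that measure and on the remaining distance, the two members are about the same in the N6-C3 distance, the mean share of their change in bond order that the two forming bonds have made and the synchronicity, all at the transition state.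

Where do the two steps end? Computed for products and reactants, the reaction energy in electronic energy between the separate, relaxed molecules of the two sides at ωB97M-V/def2-TZVP//B3LYP-D3(BJ)/def2-SVP in the gas phase for the trimethylsilyl member, -19.7 kcal/mol, is higher than that for the 4-(trifluoromethyl)phenyl member, -25.5 kcal/mol.

One check is left, namely what the barriers look like with the energies of the geometry's own method: the barrier in electronic energy above the separated molecules at B3LYP-D3(BJ)/def2-SVP in the gas phase for the 4-(trifluoromethyl)phenyl member, 13.2 kcal/mol, is lower than that for the trimethylsilyl member, 14.7 kcal/mol.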